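What did the forecaster have to work with? It saw the structures and the bonds that change, and nothing of the calculation: no energy, no length, no bond order. The step in front of it was this: `Cl[C:3]([CH:8]=[CH2:4])=[CH2:2].C/[N:7]=[CH:6]/C1OCCO1>>C[N:7]1[CH2:2][C:3](Cl)=[CH:8][CH2:4][C@H:6]1C1OCCO1`. The drawing can be read without any computing. C4-C6 forms, C2-N7 forms, and a six-membered ring closes. C3 keeps its chlorine, N7 keeps its methyl group, and C6 keeps its ring with two oxygens. As drawn, from left to right, this step is a hetero-Diels-Alder reaction of a diene with a heterodienophile. Partner A is `[CH2:4]=[CH:8][C:3](=[CH2:2])Cl`, which bears C2, C3, C4 and C8, and partner B is `C/[N:7]=[CH:6]/C1OCCO1`, which bears C6 and N7.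

The forecaster judged that partner B carried no strongly withdrawing group and was neither protonated nor coordinated. The forecaster thought the chlorine on C3 would be only mildly withdrawing. The forecaster concluded that neither partner would give a strongly polarised pairing, and it reasoned that the barrier should not be a low one. The two forming bonds were expected to be unequal. The forecaster reasoned that C6 would be the electrophilic end and, probably mistakenly, C4 the nucleophilic one (in this diene that is more likely C2), so that C4-C6 should be the shorter bond, while the bond to nitrogen should be the longer. The forecaster pictured neither bond far along and the diene only partly bent toward the product, and it concluded that the transition state would sit centrally between reactants and product.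

Each of these claims needs a number of its own, and the geometry can be tested before any energy. How long is the new bond at C6 at the saddle point? The optimised structure has a C4-C6 distance of 2.15 Å at the transition state. The forecast of 2.15 Å for C4-C6 turned out exactly right, which counts as a hit. And the bond that closes at nitrogen? The same structure has a C2-N7 distance of 2.13 Å. The forecast of 2.40 Å for C2-N7 turned out 0.27 Å too long. A length needs a yardstick. For these two bonds it is a C4-C6 distance of 1.54 Å at the product end of the path and a C2-N7 distance of 1.46 Å.

Distances alone leave open how much bond exists at the saddle point, and a measure has to be fixed before that can be asked: the bond orders are of Wiberg's kind, in the IAO basis and the charges are IAO charges, at B3LYP-D3(BJ)/def2-SVP. The bond order of C4-C6 at the transition state, 0.39, and that of C2-N7, 0.38, are about the same. Counted as a share of the whole change, C4-C6 has made 40% of its change in bond order at the transition state, and C2-N7 has made 38% of its change in bond order. The two forming bonds have made 39% of their change in bond order on average, and at the transition state, C4-C6 and C2-N7 are about equally far along. The blind forecast that the transition state would be central does not hold: the saddle point is early.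

What about the bonds already present in the two partners? Within partner A, the calculation has a C8-C3 bond order of 1.36 at the transition state, beside a C4-C8 bond order of 1.47 and a C3-C2 bond order of 1.47. Within partner B stands a C6-N7 bond order of 1.49. Is there any break in the course of these changes? Along the path the bonds change in one stage.

The energies are still open, and their terms have to be settled before one is quoted: unless something else is named, barriers are counted from the separated molecules and given in enthalpy, in the gas phase, at ωB97M-V/def2-TZVP//B3LYP-D3(BJ)/def2-SVP. What does it cost to bring each partner into shape? The electronic distortion energy of partner A at B3LYP-D3(BJ)/def2-SVP in the gas phase, 24.0 kcal/mol, is larger than that of partner B, 12.2 kcal/mol. What comes back once the two distorted partners meet? The calculation gives an electronic interaction energy of -18.8 kcal/mol between the two distorted partners at the transition state at B3LYP-D3(BJ)/def2-SVP in the gas phase.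

The orbitals deserve a look as well. Partner A has the HOMO of partner A at -6.7 eV at B3LYP-D3(BJ)/def2-SVP and the LUMO of partner A at -1.3 eV at B3LYP-D3(BJ)/def2-SVP. Partner B has the HOMO of partner B at -6.7 eV at B3LYP-D3(BJ)/def2-SVP and the LUMO of partner B at -0.5 eV at B3LYP-D3(BJ)/def2-SVP. Which pairing stands closer? The gap from the HOMO of partner B to the LUMO of partner A at B3LYP-D3(BJ)/def2-SVP, 5.5 eV, is smaller than the gap from the HOMO of partner A to the LUMO of partner B at B3LYP-D3(BJ)/def2-SVP, 6.3 eV.

Where does the path end? The step has a -32.4 kcal/mol reaction energy in enthalpy between the separate, relaxed molecules of the two sides at ωB97M-V/def2-TZVP//B3LYP-D3(BJ)/def2-SVP in the gas phase. That leaves the height to be crossed on the way there. The raw figure from the geometry calculation is a barrier of 17.5 kcal/mol in electronic energy above the separated molecules at B3LYP-D3(BJ)/def2-SVP in the gas phase. The figure that answers the question is a barrier of 26.7 kcal/mol in enthalpy above the separated molecules at ωB97M-V/def2-TZVP//B3LYP-D3(BJ)/def2-SVP in the gas phase. The blind forecast of 27.0 kcal/mol for the barrier in enthalpy above the separated molecules at ωB97M-V/def2-TZVP//B3LYP-D3(BJ)/def2-SVP in the gas phase turned out 0.3 kcal/mol too high, which counts as a hit. The transition state computed for this step is the endo one.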